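On seeing `C=O` beside `CNC(C)(N)N`, the forecaster pictured a double transfer of hydrogen within a ring of the six reacting atoms. The labelled reaction is `[O:6]=[CH2:1].CC(N)(N)[NH:4][CH3:7]>>[OH:6][CH3:1].CC(N)(N)[N:4]=[CH2:7]`. Read off the drawn structures, two bonds form and two break. C1-H7 forms and O6-H4 forms, which turns the carbonyl partner into `[CH3:1][OH:6]`. C7-H7 breaks and N4-H4 breaks, which leaves `[CH2:7]=[N:4]C(C)(N)N`. In the drawn structures C7-N4 rises to a double bond, and C1-O6 drops to a single bond.

The forecaster reasoned that H7 would go to C1 with the character of a hydride and that H4 would go to O6 with the character of a proton. It reasoned that the lone pair on N4 should help H7 to leave C7. The oxygen was expected to take up negative charge as C1 accepts H7, so that H4 should sit mainly on N4 at the saddle point. From this the forecaster inferred that N4-H4 would be stretched only slightly beyond an ordinary bond of its kind. It reasoned likewise that O6-H4 should be a short contact and no full bond.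

For the barrier, the forecaster thought of related uncatalysed transfers of two hydrogens through rings of the same size. It argued that counting from the two separate molecules should bring the figure down. It assumed that the functional would tend to give barriers of hydrogen transfer on the small side. It judged that the nitrogen next to C7 should bring a further reduction. As for the look of the saddle point, the forecaster expected a reactant-like structure, because it thought that the step would release energy and that the proton would have moved little. The forecaster guessed an early transition state.

The RGD1 data set reports no path followed from this saddle point at a DFT level; it assigned the saddle point to this reaction with a trained classifier. The saddle point and the energies are the set's: electronic energies at B3LYP-D3/TZVP in the gas phase, each side as the set optimised it, each molecule on its own. Ours, at B3LYP-D3(BJ)/def2-SVP on the set's geometries, are the bond orders (Wiberg, IAO basis) and the IAO charges.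

The geometry comes first, and within it the bond that ties H4 to nitrogen. The optimised saddle point has N4-H4 at 1.13 Å at the transition state. For this bond, the forecast of 1.10 Å for N4-H4 came out 0.03 Å too short, which counts as a hit. The partner contact, from the same hydrogen to the carbonyl oxygen, appears as O6-H4 at 1.40 Å. The forecast of 1.50 Å for O6-H4 came out 0.10 Å too long, which counts as a hit. The other hydrogen sits between the two carbon atoms, with C1-H7 at 1.25 Å and C7-H7 at 1.57 Å.

Bond orders put the same picture on a common scale. Between the two carbon atoms the saddle point shows C1-H7 with a bond order of 0.63 and C7-H7 with a bond order of 0.30. Around H4 it shows N4-H4 with a bond order of 0.62 and O6-H4 with a bond order of 0.27. The two bonds of the heavy-atom frame appear as C7-N4 with a bond order of 1.46 and C1-O6 with a bond order of 1.30.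

How far has each bond come, as a share of its whole change between reactant and product? On the hydrogen held between the carbon atoms: C7-H7 has made 68% of its change in bond order, and C1-H7 has made 66% of its change in bond order. On the hydrogen held between nitrogen and oxygen: N4-H4 has made 32% of its change in bond order, and O6-H4 has made 31% of its change in bond order. Set side by side, C1-H7 is further along than O6-H4 at the transition state, and at the transition state, N4-H4 is less advanced than C7-H7. This spread is gathered in a synchronicity of 0.76 at the transition state. Over the whole ring, the four forming and breaking bonds have made 49% of their change in bond order on average at the transition state. As to where the saddle point stands between the two sides, the blind forecast that the transition state would be early does not hold: this is a central transition state.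

The energies remain. Between the two sides the calculation finds a reaction energy that comes to 4.4 kcal/mol. For the back reaction there is a reverse barrier above the separate products that comes to 24.4 kcal/mol. In the forward direction the saddle point stands at a barrier of 28.8 kcal/mol above the separate reactants. Concerning this height, the blind forecast of 21.0 kcal/mol for the barrier came out 7.8 kcal/mol too low.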